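`CC[CH:3]=[N+:1]=[N-:5].CCO[C:2]#[CH:6]>>CCO[C:2]1=[CH:6][N:5]=[N:1][C@H:3]1CC`

`CC[CH:3]=[N+:1]=[N-:5].CC(C)[C:2]#[CH:6]>>CC[C@H:3]1[N:1]=[N:5][CH:6]=[C:2]1C(C)C`

One class holds both reactions shown: taken from left to right as drawn, either one is a 1,3-dipolar cycloaddition of a diazo compound to an alkyne.

One swap separates the two: the ethoxy member has an ethoxy group on C2, and the isopropyl member has an isopropyl group there. The left-hand side of each holds two molecules. One is the diazo compound, in which C3 carries an ethyl group and a hydrogen and is double-bonded to N1, and N1 is double-bonded to N5, with a formal plus on N1 and a formal minus on N5. The other is a terminal alkyne, with C2 triple-bonded to C6 and a hydrogen on C6. The right-hand side of each is one neutral molecule, with a ring of five atoms running C3, C2, C6, N5, N1 and back to C3. Two bonds form: C3-C2 and N5-C6. No drawn bond is gone outright. C3-N1 drops to a single bond, and C2-C6, triple on the left, is double on the right. The changed group sits directly on C2, an atom whose bonds change: on an alkyne carbon on the left, on a ring carbon on the right. Its attached atom is oxygen in the ethoxy member and the group's central carbon in the isopropyl member. On the right, the group's neighbours in the ring are C3 and C6.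

Lower means more negative or less positive, and a lower member is named only where the two differ by more than 1.0 kcal/mol; neither the kind of energy nor the medium changes: each number is an electronic reaction energy in the gas phase; one definition serves both members: right-hand side less left-hand side, taken between the separate, relaxed molecules of the two sides; reactants and products keep the structures optimised at B3LYP-D3(BJ)/def2-SVP, at whichever level their energy is computed. Taken at B3LYP/def2-SVP, the reaction energy is -59.8 kcal/mol in the ethoxy member's case and -48.5 kcal/mol in the isopropyl member's; the ethoxy member's reaction energy is the lower of the two, by 11.3 kcal/mol. At B3LYP-D3(BJ)/def2-SVP the ethoxy member shows a reaction energy of -66.3 kcal/mol, the isopropyl member one of -56.9 kcal/mol, so that the ethoxy member lies 9.4 kcal/mol lower. The isopropyl member's reaction energy less the ethoxy member's equals the energy of an exchange on paper, in which the isopropyl member's reaction runs forwards and the ethoxy member's backwards. Putting B3LYP-D3(BJ)/def2-SVP in place of B3LYP/def2-SVP shifts the ethoxy member's reaction energy by -6.5 kcal/mol and the isopropyl member's by -8.4 kcal/mol; the difference between the two changes by 1.9 kcal/mol, from +11.3 kcal/mol to +9.4 kcal/mol. The count for this class covers 329 pairs built from 315 reactions: a pair's difference changes by a median of 0.7 kcal/mol, against 6.8 kcal/mol for a reaction energy alone, both as sizes; in eight pairs out of ten the change is 1.7 kcal/mol or less; a lower member is named at B3LYP/def2-SVP in 241 pairs; at B3LYP-D3(BJ)/def2-SVP that member stays lower in 218, gives way in 5, and the call is too close in 18; this pair was itself counted. If a further pair from the class is to be judged, the difference at B3LYP-D3(BJ)/def2-SVP can be put equal to the one at B3LYP/def2-SVP, a rule that is off by 1.7 kcal/mol or less eight times out of ten; the ranking is kept in 218 of 241 ranked pairs; the 0.7 kcal/mol of a difference compares with 6.8 kcal/mol for a reaction energy on its own: at least double; the counts compare one setting with the other and give no verdict on either level. Held against that rule, this pair's difference changes by 1.9 kcal/mol, outside the rule's 1.7 kcal/mol; at B3LYP/def2-SVP as at B3LYP-D3(BJ)/def2-SVP, the lower reaction energy belongs to the ethoxy member.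

How often such an estimate holds was counted on some computed cases of the class; for further cases it may hold less often.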